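A: Look at the groups on the reacting atoms in `c1(F)c(/N=N/c2c(c(c(F)c(F)c2F)F)F)c(F)c(F)[c:7]([O-:2])c1F.C[CH2:6][Br:9]>>Fc1c(/N=N/c2c(c([c:7](c(c2F)F)[O:2][CH2:6]C)F)F)c(F)c(F)c(c1F)F.[Br-:9]`. O2 bears the negative charge and sits on C7, a ring carbon flanked by two carbons that each carry fluorine. That ring holds four fluorines and is joined through a nitrogen-nitrogen double bond to a second ring with five. C6 carries a methyl group and Br9.

B: And which bonds change?

A: O2-C6 forms and C6-Br9 breaks, and the product side holds Br9 as bromide. In kind, the step is a displacement of halide from an alkyl halide by an aryloxide.

B: How high does the saddle point stand? And how many numbers can claim the name barrier for this one structure?

A: Here is the convention: barriers count from the separate molecules, in gas-phase electronic energy, if nothing else is said. The neural network potential OrbMol v2 yielded both energies and geometries. On that footing this step has a barrier that comes to 15.0 kcal/mol above the isolated molecules, in electronic energy. A single initial conformer underlies the barrier.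

B: That is the bare electronic figure. What does the treatment of low modes after Grimme do, before we go on to free energy?

A: It places each vibration's entropy between that of a harmonic oscillator and that of a free rotor, closer to the rotor the softer the vibration, while zero-point energy and enthalpy stay harmonic.

B: What does the same saddle point carry on that scale?

A: It carries a barrier that comes to 28.2 kcal/mol above the separated molecules, in free energy (low modes after Grimme, 1 atm and 298 K).

B: How far apart do the two kinds of energy stand?

A: Free energy instead of electronic energy raises the barrier counted from the isolated molecules by 13.2 kcal/mol.

B: Now the other choice. From where else can the count begin?

A: The same saddle point also carries a barrier that comes to 23.6 kcal/mol above the two partners' complex, in electronic energy.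

B: How far apart do those two counts lie?

A: From the complex of the two partners the electronic barrier is 8.6 kcal/mol higher than from the separate molecules.

B: And the free-energy figure on that second count?

A: There the step has a barrier that comes to 24.9 kcal/mol above the complex of both partners, in free energy. The potential approximates ωB97M-V in def2-TZVPD.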